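The bonds to settle in `C=[CH:6][NH:3][C:4](=O)[NH2:7]>>O=[C:4]=[NH:3].C=[CH:6][NH2:7]`: N7-C6 forms, N3-C6 breaks and C4-N7 breaks. N3-C4 rises to a double bond.

I go through the atoms. C4 carries the oxygen and starts out bonded to two nitrogens, N3 and N7. N7 has to leave C4 and end up on C6. N3 has to give up C6 and stay on C4. Now the hydrogens: N3 keeps its one, N7 keeps its two. No hydrogen moves. The methylene end stays double-bonded to C6. That leaves `N=C=O` and `C=CN`. At the saddle point the reacting atoms form a ring of four atoms.

I take the saddle point and the minima on both sides as optimised at B3LYP-D3(BJ)/def2-SVP, in the gas phase. Every other level here is a single point on those geometries.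

Three questions stay open. How high is the barrier? How far does that number differ from one level to the next? What does the reaction energy come to at each?

I fix the counting now: barriers are counted from the minimum at the reactant end of the path; unless something else is named they are given in electronic energy, in the gas phase, at B3LYP-D3(BJ)/def2-SVP. I start where the geometries were made, with a barrier in electronic energy above the minimum at the reactant end of the path at B3LYP-D3(BJ)/def2-SVP in the gas phase that comes to 74.8 kcal/mol. Next comes a barrier in electronic energy above the minimum at the reactant end of the path at B3LYP/def2-SVP//B3LYP-D3(BJ)/def2-SVP in the gas phase that comes to 74.8 kcal/mol. Then I change functional and basis set in one move. The calculation gives a barrier in electronic energy above the minimum at the reactant end of the path at ωB97M-V/def2-TZVP//B3LYP-D3(BJ)/def2-SVP in the gas phase that comes to 73.4 kcal/mol.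

Now the two ends of the path, in the same order. I begin again with a reaction energy in electronic energy between the minima at the two ends of the path at B3LYP-D3(BJ)/def2-SVP in the gas phase that comes to 17.4 kcal/mol. Next stands a reaction energy in electronic energy between the minima at the two ends of the path at B3LYP/def2-SVP//B3LYP-D3(BJ)/def2-SVP in the gas phase that comes to 16.6 kcal/mol. Last I read a reaction energy in electronic energy between the minima at the two ends of the path at ωB97M-V/def2-TZVP//B3LYP-D3(BJ)/def2-SVP in the gas phase that comes to 15.6 kcal/mol.

Now I set each barrier against the one I started with, keeping that order. Set against B3LYP-D3(BJ)/def2-SVP, B3LYP/def2-SVP//B3LYP-D3(BJ)/def2-SVP moves the barrier, counted from the minimum at the reactant end of the path, by 0.1 kcal/mol, which counts as about the same, both in electronic energy in the gas phase. One single point is left. Set against B3LYP-D3(BJ)/def2-SVP, ωB97M-V/def2-TZVP//B3LYP-D3(BJ)/def2-SVP lowers the barrier, counted from the minimum at the reactant end of the path, by 1.5 kcal/mol, both in electronic energy in the gas phase.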